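`C[C:10](=[O:9])[C:1](c1ccccn1)=[C:4]=[O:5].C[C:8](C(F)(F)F)=[O:7]`

C1 carries the group that varies: a 2-pyridyl ring in `C[C:10](=[O:9])[C:1](=[C:4]=[O:5])c1ccccn1` and a cyanomethyl group in `C[C:10](=[O:9])[C:1](=[C:4]=[O:5])CC#N`. Both reactions share one partner, the ketone `C[C:8](=[O:7])C(F)(F)F`. C1 is bonded to the ketene carbon C4 and to the acetyl carbon C10. O9 of the acetyl group bonds to C8 of the ketone, and O7 of the ketone bonds to C4, while O5 stays on C4 as a carbonyl oxygen. The product `C[C:10]1=[C:1](c2ccccn2)[C:4](=[O:5])[O:7][C@:8](C)(C(F)(F)F)[O:9]1` holds a six-membered ring. The varied group stands on C1, which forms no new bond itself, right next to C4, which does.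

From the structures one would expect the flat 2-pyridyl ring to conjugate with the ketene and so stabilise the open reactant, and that conjugation would have to be partly given up on the way to ring closure. The ring should also press on the methyl and trifluoromethyl groups of the incoming ketone. The forecaster judged that the electronic effects of the ring would largely cancel. The small, flexible cyanomethyl group should not conjugate with the ketene, and it should swing its cyano arm clear of the ketone. The forecaster concluded that the cyanomethyl member would have the lower barrier, and it guessed a figure for the gap.

Unless something else is named, an energy here is an electronic energy at ωB97M-V/def2-TZVP on geometries from B3LYP-D3(BJ)/def2-SVP in the gas phase, and a barrier is counted from the separated molecules. On the order of the two members, the blind forecast that the cyanomethyl member would have the lower barrier holds: the barrier in electronic energy above the separated molecules at ωB97M-V/def2-TZVP//B3LYP-D3(BJ)/def2-SVP in the gas phase for the 2-pyridyl member, 8.3 kcal/mol, is higher than that for the cyanomethyl member, 5.3 kcal/mol. The blind forecast of 2.0 kcal/mol for the gap by which the cyanomethyl member would lie below the other, both barriers taken in electronic energy above the separated molecules at ωB97M-V/def2-TZVP//B3LYP-D3(BJ)/def2-SVP in the gas phase, came out 1.0 kcal/mol too small, which counts as a hit. In the calculation, the barrier in electronic energy above the separated molecules at ωB97M-V/def2-TZVP//B3LYP-D3(BJ)/def2-SVP in the gas phase of the 2-pyridyl member lies 3.0 kcal/mol above that of the cyanomethyl member.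

The bond orders are of Wiberg's kind, in the IAO basis and the charges are IAO charges, at B3LYP-D3(BJ)/def2-SVP. How far have the two new bonds come in each member, C4-O7 beside the varied group and O9-C8 across the ring? At the transition state of the 2-pyridyl member, O9-C8 and C4-O7 are about equally far along, and C4-O7 and O9-C8 are about equally far along at the transition state of the cyanomethyl member. The transition state is early in both members. The two members are about the same in the share of its change in bond order that O9-C8 has made, the share of its change in bond order that C4-O7 has made, the charge on O9, the charge on C4, the charge on C8 and the charge on O7, all at the transition state. At the far end of the step, the reaction energy in electronic energy between the separate, relaxed molecules of the two sides at ωB97M-V/def2-TZVP//B3LYP-D3(BJ)/def2-SVP in the gas phase for the 2-pyridyl member, -28.7 kcal/mol, is higher than that for the cyanomethyl member, -33.3 kcal/mol. Finally, the barrier in electronic energy above the separated molecules at B3LYP-D3(BJ)/def2-SVP in the gas phase for the 2-pyridyl member, 4.1 kcal/mol, is higher than that for the cyanomethyl member, 0.7 kcal/mol.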